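A: Look at the groups in `c1(/C(C(=O)N[C@H]2C(N3C(C(O)=O)=C(CS[C@H]32)Sc2[c:8]c(nc(N)n2)OC[CH:9]=[CH2:4])=O)=N/O)nc(N)sc1>>O=C(N[C@@H]1[C@@H]2SCC(=C(C(O)=O)N2C1=O)Sc1nc(N)nc2OC[C@@H:9]([c:8]21)[CH2:4])/C(=N\O)c1nc(sc1)N`. In the reactant, C8 is a ring carbon of the pyrimidine and carries no substituent. One neighbour bears the allyloxy oxygen and the other bears the sulfur of the large bicyclic group.

B: And the alkene?

A: It belongs to the allyl group on that oxygen. C9 is its inner carbon, attached to the methylene next to the oxygen, and C4 is its terminal carbon.

B: Which bonds change?

A: C9-C8 forms, and C4-C9 becomes single. The new ring holds C8, C9, the methylene carbon, the ether oxygen and the ring carbon bearing that oxygen. In the product, C4 sits outside this ring, attached to C9. The step is a closure of a five-membered ring by an aryl radical onto an allyl group.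

B: What would one expect from the structures alone?

A: The forecaster reasoned that an aryl-type radical should be very reactive because its unpaired electron has much s character. It thought the short tether would have to bend to bring the alkene within reach. The forecaster judged that this bending would be the main cost in the barrier. It also expected the closure to need a somewhat tighter approach than an intermolecular addition.

B: So, the transition state?

A: The optimised structure has C9-C8 at 2.36 Å in the transition state and a C4-C9 distance of 1.34 Å at the saddle. The forecast of 2.27 Å for C9-C8 ended up 0.09 Å too short.

B: And the two sides of the step?

A: The calculation finds a C4-C9 separation of 1.32 Å in the path's first minimum and a C4-C9 distance of 1.48 Å at the end of the path, next to a C9-C8 distance of 1.51 Å at the path's end.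

B: How high is the barrier?

A: Counting starts at the starting minimum, in gas-phase electronic energy. The neural network potential OrbMol v2 supplied the geometries and energies. The closure has a barrier of 1.7 kcal/mol. The blind guess of 6.5 kcal/mol for the barrier was 4.8 kcal/mol too high. The path was traced from a single starting conformer.

B: And the energy of the whole step?

A: The closure comes with a reaction energy that comes to -36.6 kcal/mol from one end of the path to the other. The potential approximates ωB97M-V with def2-TZVPD.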